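Student: If a paper quotes a barrier for this cycloaddition, how much of that number belongs to the level it was obtained at?

Tutor: Start with the structures. The diene `Cl[C:6]1=[CH:2]C[CH:7]=[CH:4]1` is a five-membered carbocycle with two double bonds, C6-C2 and C7-C4, joined through C6-C4. The chlorine atom sits on C6, an inner carbon of the diene unit, and C2 and C7 are its two ends, each also bonded to the ring's methylene group. The alkene partner `O=C(C(F)(F)F)[CH:5]=[CH2:9]` has a plain methylene end, C9, and an inner carbon, C5, which carries a carbonyl group that in turn bears the trifluoromethyl group.

To reach `O=C(C(F)(F)F)[C@H:5]1[C@@H:7]2C[C@@H:2]([C:6](Cl)=[CH:4]2)[CH2:9]1`, two bonds form: C2-C9 forms and C7-C5 forms. C2-C6 drops to a single bond, C4-C7 drops to a single bond and C9-C5 drops to a single bond, while C6-C4 rises to a double bond. In the product the chlorine stands on the remaining double bond, and the ketone group stands on C5, next to the bridgehead C7. At the saddle point the reacting atoms form a ring of six atoms, and the approach is endo, with the enone s-cis.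

Now your question needs an energy, and an energy needs a convention. For this answer, what follows is electronic energy at B3LYP-D3(BJ)/def2-SVP in the gas phase wherever nothing else is named, with each barrier counted from the separated molecules. The geometries were optimised there, and every other level is a single point on them. How high is the barrier at each level, and how is each one set against the geometry's own level?

As the full set of values, with the saddle point and the minima on both sides kept as optimised at B3LYP-D3(BJ)/def2-SVP, the barrier in electronic energy above the separated molecules in the gas phase comes to 0.3 kcal/mol at B3LYP-D3(BJ)/def2-SVP, 4.7 kcal/mol at B3LYP-D3(BJ)/def2-TZVP, 6.6 kcal/mol at M06-2X/def2-TZVP and 6.8 kcal/mol at ωB97X-D/6-311+G(d,p).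

Take the same method with the other basis set as the opening comparison: set against B3LYP-D3(BJ)/def2-SVP, B3LYP-D3(BJ)/def2-TZVP//B3LYP-D3(BJ)/def2-SVP raises the barrier, counted from the separated molecules, by 4.4 kcal/mol, both in electronic energy in the gas phase.

Next comes another method: set against B3LYP-D3(BJ)/def2-SVP, M06-2X/def2-TZVP//B3LYP-D3(BJ)/def2-SVP raises the barrier, counted from the separated molecules, by 6.3 kcal/mol, both in electronic energy in the gas phase.

For the remaining level, set against B3LYP-D3(BJ)/def2-SVP, ωB97X-D/6-311+G(d,p)//B3LYP-D3(BJ)/def2-SVP raises the barrier, counted from the separated molecules, by 6.5 kcal/mol, both in electronic energy in the gas phase.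

What of the energy of the whole step? At the geometry's own level the product side gives a reaction energy in electronic energy between the separate, relaxed molecules of the two sides at B3LYP-D3(BJ)/def2-SVP in the gas phase that comes to -30.4 kcal/mol.

With the other basis set the computed value is a reaction energy in electronic energy between the separate, relaxed molecules of the two sides at B3LYP-D3(BJ)/def2-TZVP//B3LYP-D3(BJ)/def2-SVP in the gas phase that comes to -22.3 kcal/mol.

The two remaining single points yield a reaction energy in electronic energy between the separate, relaxed molecules of the two sides at M06-2X/def2-TZVP//B3LYP-D3(BJ)/def2-SVP in the gas phase that comes to -29.1 kcal/mol and a reaction energy in electronic energy between the separate, relaxed molecules of the two sides at ωB97X-D/6-311+G(d,p)//B3LYP-D3(BJ)/def2-SVP in the gas phase that comes to -32.1 kcal/mol.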